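`COC(OC)[C-:8]([CH:6]=[CH2:1])[N+:5](C)=[CH2:3]>>COC(OC)[C:8]1=[CH:6][CH2:1][CH2:3][N:5]1C`

`C[Si](C)(C)[C-:8]([CH:6]=[CH2:1])[N+:5](C)=[CH2:3]>>C[Si](C)(C)[C:8]1=[CH:6][CH2:1][CH2:3][N:5]1C`

Read from left to right, both reactions drawn here are of one class: each is a 1,5-electrocyclisation of a C-vinyl azomethine ylide.

The single change between the two structures is the group on C8. In the dimethoxymethyl member that group is a carbon bearing one hydrogen and two methoxy groups; in the trimethylsilyl member it is a silicon bearing three methyl groups. The rest of the drawing is common to both reactants. C8 carries the formal negative charge and is bonded to N5 and to C6. N5 carries the formal positive charge and a methyl group, and it is double-bonded to C3, a methylene carbon. C6 is double-bonded to C1, the methylene end of a vinyl group. In both reactions C3-C1 forms, and no bond breaks. N5-C3 drops to a single bond, C6-C1 drops to a single bond, and C8-C6 rises to a double bond. The varied group stands on C8, an atom that forms no new bond, and C8 lies two bonds away from each of the atoms C1 and C3. Each product is a neutral five-membered ring with one nitrogen, which bears a methyl group, and with one double bond. The varied group ends up on a ring carbon that is bonded to the nitrogen and carries that double bond.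

Which barrier is the lower is said only for gaps over 1.0 kcal/mol; the geometries come from B3LYP-D3(BJ)/def2-SVP for both kinds of energy, the harmonic frequencies from the same level; the numbers compared are barriers at B3LYP-D3(BJ)/def2-SVP in the gas phase; for either member a barrier is the height above the reactant at its lowest located minimum; the free energies are for 298.15 K, each molecule taken as an ideal gas at 1 atm.

In electronic energy, the dimethoxymethyl member has a barrier of 11.4 kcal/mol and the trimethylsilyl member one of 9.2 kcal/mol: the two lie 2.2 kcal/mol apart, and the trimethylsilyl member has the lower barrier.

In free energy one finds a barrier of 11.9 kcal/mol for the dimethoxymethyl member and of 8.6 kcal/mol for the trimethylsilyl member; the trimethylsilyl member's is the lower by 3.3 kcal/mol.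

The change from electronic energy to free energy moves the dimethoxymethyl member's barrier by +0.5 kcal/mol and the trimethylsilyl member's by -0.6 kcal/mol; with its sign, as the trimethylsilyl member's barrier less the dimethoxymethyl member's, the gap reads -2.2 kcal/mol and then -3.3 kcal/mol: a move of 1.1 kcal/mol.

Taking the counted pairs of the class together, 141 pairs of 99 reactions, the median size of a barrier's move is 0.3 kcal/mol, that of a gap's move 0.3 kcal/mol; 0.5 kcal/mol or less is the move of eight gaps in ten; among the 72 pairs with a called gap in electronic energy the order is the same in free energy for 69, the other way round for none and too close to call for 3; this pair is one of those counted.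

With a further pair of the class in view, carry the gap over from electronic energy to free energy unchanged and allow 0.5 kcal/mol, which covers eight cases of ten; a barrier's own median move, 0.3 kcal/mol, does not exceed a gap's 0.3 kcal/mol; none of these numbers says how accurate the harmonic treatment is.

This pair's own move of the gap, 1.1 kcal/mol, lies beyond the 0.5 kcal/mol that covers eight cases of ten; the trimethylsilyl member has the lower barrier in electronic energy and in free energy alike: the order holds.

How often such an estimate holds was counted on some computed cases of the class; for further cases it may hold less often.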